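The forecaster had before it the drawn reactant `C/[C:9]([C:6](=O)[CH3:8])=[C:3](/C)N` and the drawn product `C[C:9](=[C:6]=O)[C:3](C)(N)[CH3:8]`, the list of bonds that change, and the name of the method and medium. It had no geometry of the saddle point, no energy and no bond order.

The drawn structures say this much. The methyl carbon C8 is bonded to the carbonyl carbon C6 in the reactant and to C3 in the product, so C8-C6 breaks and C8-C3 forms. C3 carries the amino group on both sides. C6-C9 rises to a double bond, and C9-C3 drops to a single bond. The reacting atoms C8, C6, C9 and C3 form a ring of four atoms at the transition state.

The forecaster reasoned that the amino group, the double bond and the carbonyl group of the reactant make up one conjugated unit. It reasoned that the product gives this up for a ketene and an amine on a saturated carbon. The product was therefore expected to lie above the reactant, and the transition state was expected to be late. The forecaster argued that a thermal shift of a saturated methyl carbon over three atoms is electronically disfavoured. It thought that a methyl group would bridge two carbon atoms poorly. The amino group on C3 was expected to help the new bond somewhat, and the forecaster judged that this would leave the basic view unchanged. On these reasons the forecaster expected a very high barrier. For the geometry, the forecaster inferred from the late position that the forming bond should be the shorter of the two methyl contacts and the breaking bond the longer.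

The geometry comes next. The calculation gives lengths of 2.24 Å for C8-C3 and 2.01 Å for C8-C6 at the transition state. For what goes on inside these contacts a convention is needed: charges are IAO charges and bond orders are Wiberg bond orders in the IAO basis, at B3LYP-D3(BJ)/def2-SVP on the data set's geometries. At the saddle point the calculation finds a bond order of 0.33 for C8-C3 at the transition state and a bond order of 0.44 for C8-C6. The two bonds of the carbon frame show a bond order of 1.52 for C6-C9 and a bond order of 1.03 for C9-C3. On how far each methyl contact has come: C8-C3 has made 34% of its change in bond order, and C8-C6 has made 56% of its change in bond order. For the pair, the two forming and breaking bonds have made 45% of their change in bond order on average.

The energies need their convention as well: unless something else is named, an energy here is an electronic energy at B3LYP-D3/TZVP in the gas phase, and a barrier is counted from the reactant as the data set optimised it on its own. The energies are the RGD1 data set's own, at B3LYP-D3/TZVP; the set assigned the saddle point to this reaction with a trained classifier and reports no path followed from it at a DFT level; bond orders and charges are ours, at B3LYP-D3(BJ)/def2-SVP on the data set's geometries. For the forward step the calculation gives a barrier of 69.8 kcal/mol in electronic energy at B3LYP-D3/TZVP in the gas phase (above the reactant as the data set optimised it on its own). Between the two sides it gives a reaction energy of 16.5 kcal/mol in electronic energy at B3LYP-D3/TZVP in the gas phase (between the molecules of the two sides, each as the data set optimised it on its own). For the way back it gives a reverse barrier of 53.3 kcal/mol in electronic energy at B3LYP-D3/TZVP in the gas phase (above the product as the data set optimised it on its own).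

The verdicts can now be taken item by item. On the height: the blind forecast of 64.0 kcal/mol for the barrier in electronic energy at B3LYP-D3/TZVP in the gas phase (above the reactant as the data set optimised it on its own) came out 5.8 kcal/mol too low. On the position of the saddle point: the blind forecast that the transition state would be late does not hold: this is a central transition state. On the forming bond: the blind forecast of 2.05 Å for C8-C3 at the transition state came out 0.19 Å too short. On the breaking bond: the forecast of 2.20 Å for C8-C6 came out 0.19 Å too long.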